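Bonds to make and break, reading `CCC[C:5](/[CH:3]=[CH:9]\[CH:2]=[CH2:8])=[C:4]=O>>CCC[C:5]1=[CH:3][CH:9]=[CH:2][CH2:8][C:4]1=O`: C4-C8 has to be made, and the five bonds along the chain from C4 round to C8 each change their order. The step drawn here, read from left to right, is a six-electron ring closure of a dienylketene to a cyclohexa-2,4-dienone.

The reactant is one open chain. C4 is the central ketene carbon: it carries the oxygen by a double bond, is doubly bonded to C5 as well, and bears no hydrogen. C5 is the other ketene carbon, and it holds a propyl chain and C3. From C3 the diene runs on: a double bond from C3 to C9, a single bond from C9 to C2, a double bond from C2 to C8. C3, C9 and C2 each bear one hydrogen, and C8 is a methylene end with two. The double bond between C3 and C9 is drawn cis, with C5 and C2 on the same side of it. The two atoms that have to meet are C4 and C8.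

C4-C8 forms as a new bond, joining the ketene centre to the methylene end. C4-C5 drops to a single bond. C5-C3 rises to a double bond. C3-C9 drops to a single bond. C9-C2 rises to a double bond. C2-C8 drops to a single bond. No bond breaks outright: one molecule goes in, one comes out, with every atom kept. The carbon-oxygen double bond and the propyl chain on C5 are drawn unchanged.

New in the product is a six-membered carbocycle, closed by C4-C8: C4 is now a ring ketone carbon and C8 a ring methylene.

Barriers from the reactant at its lowest located minimum, in electronic energy, in the gas phase, on geometries optimised at B3LYP-D3(BJ)/def2-SVP. This step's barrier reads 12.7 kcal/mol at M06-2X/def2-TZVP and 12.2 kcal/mol at ωB97M-V/def2-TZVP, a move by -0.5 kcal/mol. Its class, 66 steps computed alike, has a median of -0.7 kcal/mol for that change, with eight of ten from -1.1 kcal/mol to -0.5 kcal/mol: this step lies at the upper edge of that span. The barrier at M06-2X/def2-TZVP with the class's median added came within 0.4 kcal/mol of the barrier at ωB97M-V/def2-TZVP in eight of ten or more of these steps: allow for as much on a next step of the class. For this step the sum is 12.0 kcal/mol and the barrier at ωB97M-V/def2-TZVP 12.2 kcal/mol: 0.2 kcal/mol apart, within the allowance; taken as it is, the barrier at M06-2X/def2-TZVP misses that at ωB97M-V/def2-TZVP by 0.5 kcal/mol; this step is one of the 66 steps counted.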